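The question: how far along its path does the saddle point of this step lie, and where does that place the step among the steps of its class?

At the reactant end of the path, with no bond yet changed, the molecule is `CN(C)C(=O)c1ccc(N=[N+]=[N-])nc1`, a pyridine ring that carries an azide group and a dimethylamide group. With labels on the reacting atoms, the step reads `CN(C)C(=O)c1cc[c:5]([N:3]=[N+:7]=[N-:2])[n:8]c1>>CN(C)C(=O)c1cc[c:5]2[n:3][n:7][n:2][n:8]2c1`. As drawn, from left to right, this step is an azide-tetrazole ring closure.

The answer starts from the labelled atoms of the reactant. The azide chain is attached to the ring through N3, and N3 is bonded to the ring carbon C5. N7 is the central atom of the chain and bears a formal positive charge. N2 is the terminal atom of the chain and bears a formal negative charge. C5 has two ring neighbours: the ring nitrogen N8 and a carbon that bears one hydrogen. N8 carries no substituent and is bonded to C5 and to a second carbon that bears one hydrogen. The azide group therefore stands directly next to the ring nitrogen.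

The dimethylamide group stands on the ring atom opposite C5, and it is bonded to none of the labelled atoms. Its carbonyl carbon is attached to that ring atom, and its nitrogen bears two methyl groups. The group stands in the product where it stood in the reactant.

The step forms one new bond, N8-N2. No bond breaks as drawn, and C5-N3 and N7-N2 remain links between the same atoms. The product is `CN(C)C(=O)c1cc[c:5]2[n:3][n:7][n:2][n:8]2c1`. It has a five-membered ring fused to the six-membered one, and it is drawn with no formal charges. The atoms of the new ring are C5, N3, N7, N2 and N8, and the two rings share C5 and N8. The formal charges on N7 and N2 are gone from the drawn product.

How far has N8-N2 come at the saddle point between these two ends?

A bond's progress is the share made of its change in Wiberg bond order from end to end of the path; the energies, electronic, in the gas phase, at B3LYP-D3(BJ)/def2-SVP, count from the minimum at the reactant end of the path. The barrier comes to 20.7 kcal/mol, the reaction energy to +2.0 kcal/mol. The saddle point has N8-N2 at 1.98 Å (bond order 0.45). The 382 steps of its class, computed alike, have a median of 36% for how far the forming bond has come at the saddle point, and eight of ten lie between 23% and 39%; here it is 37%: this step lies inside that span. These steps split at their median reaction energy, +0.9 kcal/mol: the half with the lower reaction energies has its saddle points at a median of 25%, the other half at 38%: in this class the bonds have come less far at the saddle points of the steps with the lower reaction energies; this step is of the half with the higher reaction energies. The 87 classes computed alike, cut in three by their median reaction energies: in the most downhill third (-107.9 kcal/mol to -31.5 kcal/mol) the classes' saddle points lie at a median of 27%, in the middle third at 39%, in the third at the uphill end (-9.5 kcal/mol to +39.7 kcal/mol) at 51%; this step's class, at +0.9 kcal/mol, is of the last third; for related steps textbooks know this direction, the more downhill the earlier the saddle point, as the Hammond postulate. Within 13 points of the median of this step's class: there lie eight of ten or more of its steps, and so much a next step of the class has to allow for; less far the lower that next step's reaction energy. With the geometries unchanged, a better level, ωB97M-V/def2-TZVP, gives this step a reaction energy of -3.6 kcal/mol. In electronic energy the step is therefore downhill, not uphill. At ωB97M-V/def2-TZVP the median reaction energy for this step's class would be about -5 kcal/mol in place of +0.9 kcal/mol, so over half of the steps counted for it are downhill, not uphill.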